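`C[N@+:6](c1cccc([N+](=O)[O-])c1)([CH2:5][C:1]#[CH:7])[O-:8]`

Which of the bonds C7-O8 and C5-N6 is made and which is broken in `C[N@+:6](c1cccc([N+](=O)[O-])c1)([CH2:5][C:1]#[CH:7])[O-:8]>>C[N:6](c1cccc([N+](=O)[O-])c1)[O:8][CH:7]=[C:1]=[CH2:5]`, and how high is the barrier of this step?

The step drawn here, read from left to right, is a [2,3] shift of propargylamine N-oxides to O-allenyl hydroxylamines.

C7-O8 has to be made and C5-N6 has to be broken. The reactant is neutral overall and carries separated formal charges at its reacting centre: N6 has a formal positive charge, and O8, bound to N6 alone, has a formal negative charge. N6 bears four substituents: a methyl group, a phenyl ring with a nitro group meta to N6, the oxygen O8, and the methylene carbon C5. C5 holds two hydrogens and is joined by a single bond to C1. C1 holds no hydrogen and is joined by a triple bond to C7, the terminal carbon, which holds one hydrogen. O8 and C7 are the two ends of the connected chain O8, N6, C5, C1, C7, and the reactant has no bond between them. In the product, C7-O8 is the new bond, and C5-N6 is lost. N6 has three substituents and no formal charge, and O8, bound to N6 and C7, has no formal charge either. C1-C5 rises to a double bond, and C7-C1, a triple bond in the reactant, is a double bond in the product. C1 is the middle carbon of an allene unit, with C5 as its methylene end and C7 bearing one hydrogen and O8.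

Measured from the reactant at its lowest located minimum, the two barriers share one level, B3LYP-D3(BJ)/def2-SVP in the gas phase, which also gave geometries and harmonic frequencies; in this class one molecule passes through the saddle point. Vibrations keep half a quantum each even at absolute zero: the zero-point energy; its change on the way to the saddle point goes into the barrier. This step's barrier goes from 12.8 kcal/mol in electronic energy to 11.1 kcal/mol with zero-point energy: by -1.7 kcal/mol. The corrections of 36 counted steps of the class have a median of -1.7 kcal/mol; four fifths lie from -1.8 kcal/mol to -1.6 kcal/mol; the step told here lies inside that range. On a further step of the class take 1.7 kcal/mol off the electronic barrier and keep a margin of 0.1 kcal/mol: that held in at least four of five counted steps. For this step the median correction gives 11.1 kcal/mol, the computed barrier 11.1 kcal/mol: a gap of 0.0 kcal/mol, inside the margin. With the geometries unchanged, a better level, ωB97M-V/def2-TZVP, gives this step an electronic barrier of 22.6 kcal/mol.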